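Question: for the addition of `C[Si](C)(C)[N:1]=[N+:3]=[N-:7]` to `[CH:2]#[C:6]Cl`, how does the computed barrier of one and the same saddle point differ among the levels of theory applied to it?

Answer. The bonds change within a ring of five reacting atoms at the saddle point: N1, N3, N7, C2 and C6. The labelled reaction is `C[Si](C)(C)[N:1]=[N+:3]=[N-:7].Cl[C:6]#[CH:2]>>C[Si](C)(C)[n:1]1[n:3][n:7][cH:2][c:6]1Cl`. In the azide `C[Si](C)(C)[N:1]=[N+:3]=[N-:7]`, N1 carries the trimethylsilyl group, N3 is the middle nitrogen with the formal positive charge, and N7 is the terminal nitrogen with the formal negative charge. In the alkyne `Cl[C:6]#[CH:2]`, C6 carries the chlorine and C2 carries the hydrogen. Two bonds form: N1-C6 is a new bond from the silylated nitrogen to the chlorinated carbon, and N7-C2 is a new bond from the terminal nitrogen to the carbon that bears hydrogen. The product `C[Si](C)(C)n1nncc1Cl` therefore has the chlorine on the carbon next to the silylated nitrogen.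

The saddle point and the minima on both sides were optimised at B3LYP-D3(BJ)/def2-SVP in the gas phase; every other level enters as a single point on those geometries. What is open is this. Which way does each of the other four levels shift the barrier, and by how much? Where do the barriers themselves then stand? And what happens to the reaction energy?

One convention is needed ahead of the energies: unless something else is named, an energy here is an electronic energy at B3LYP-D3(BJ)/def2-SVP in the gas phase, and a barrier is counted from the separated molecules.

The shifts are taken level by level, starting with the geometry's own functional in the other basis set. In electronic energy in the gas phase, the change from B3LYP-D3(BJ)/def2-SVP to B3LYP-D3(BJ)/def2-TZVP//B3LYP-D3(BJ)/def2-SVP raises the barrier, counted from the separated molecules, by 4.7 kcal/mol. Next is a level with another functional and another basis set: in electronic energy in the gas phase, the change from B3LYP-D3(BJ)/def2-SVP to M06-2X/6-311+G(d,p)//B3LYP-D3(BJ)/def2-SVP raises the barrier, counted from the separated molecules, by 5.4 kcal/mol. The third functional appears with two basis sets. With the one just used, in electronic energy in the gas phase, the change from B3LYP-D3(BJ)/def2-SVP to ωB97X-D/6-311+G(d,p)//B3LYP-D3(BJ)/def2-SVP raises the barrier, counted from the separated molecules, by 6.3 kcal/mol. With the basis set of the geometry, in electronic energy in the gas phase, the change from B3LYP-D3(BJ)/def2-SVP to ωB97X-D/def2-SVP//B3LYP-D3(BJ)/def2-SVP raises the barrier, counted from the separated molecules, by 4.7 kcal/mol.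

Now the barriers themselves, in the same order of levels. According to the calculation, the barrier in electronic energy above the separated molecules in the gas phase, always with the saddle point and the minima on both sides as optimised at B3LYP-D3(BJ)/def2-SVP, comes to 15.5 kcal/mol at B3LYP-D3(BJ)/def2-SVP, 20.2 kcal/mol at B3LYP-D3(BJ)/def2-TZVP, 20.8 kcal/mol at M06-2X/6-311+G(d,p), 21.8 kcal/mol at ωB97X-D/6-311+G(d,p) and 20.2 kcal/mol at ωB97X-D/def2-SVP.

The reaction energies go through the same sequence. At the geometry's own level the calculation gives a reaction energy in electronic energy between the separate, relaxed molecules of the two sides at B3LYP-D3(BJ)/def2-SVP in the gas phase that comes to -72.0 kcal/mol. The second level yields a reaction energy in electronic energy between the separate, relaxed molecules of the two sides at B3LYP-D3(BJ)/def2-TZVP//B3LYP-D3(BJ)/def2-SVP in the gas phase that comes to -63.5 kcal/mol. For the third level the computed result is a reaction energy in electronic energy between the separate, relaxed molecules of the two sides at M06-2X/6-311+G(d,p)//B3LYP-D3(BJ)/def2-SVP in the gas phase that comes to -72.5 kcal/mol. The fourth level has a reaction energy in electronic energy between the separate, relaxed molecules of the two sides at ωB97X-D/6-311+G(d,p)//B3LYP-D3(BJ)/def2-SVP in the gas phase that comes to -73.3 kcal/mol. The fifth level closes the sequence with a reaction energy in electronic energy between the separate, relaxed molecules of the two sides at ωB97X-D/def2-SVP//B3LYP-D3(BJ)/def2-SVP in the gas phase that comes to -77.3 kcal/mol.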